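`[H]/N=[CH:3]\[CH:7]=O.C/[CH:8]=[CH:1]\N`

The bonds to be made and broken here connect C1, C3, C7 and C8 in `[H]/N=[CH:3]\[CH:7]=O.C/[CH:8]=[CH:1]\N>>[H]/N=[CH:3]\[CH:8](C)[CH:1](N)[CH:7]=O`. The bonds that change in this step: two carbon-carbon bonds form, a carbon-carbon bond breaks and a carbon-carbon double bond becomes a single bond; the members of its class, steps that start from two molecules, drawn from a public data set and recomputed here, share this pattern. The class takes in which changing bonds share an atom and leaves out all else in a structure; in size the members go up to 10 non-hydrogen atoms. One molecule, `[H]/N=[CH:3]\[CH:7]=O`, is a two-carbon chain with a different double bond at each end: C3 is the carbon of an imine, double-bonded to a nitrogen that carries one hydrogen, and C7 is an aldehyde carbon, double-bonded to oxygen. C3 and C7 are joined by a single bond, and each carries one hydrogen. The other molecule, `C/[CH:8]=[CH:1]\N`, is an enamine: C1 and C8 are the two carbons of its double bond, C1 carrying an amino group and one hydrogen, C8 a methyl group and one hydrogen. C7-C3 breaks, which parts the aldehyde carbon from the imine carbon. C1-C7 forms, joining the amino-bearing carbon to the aldehyde carbon, and C8-C3 forms, joining the methyl-bearing carbon to the imine carbon. C1-C8 drops to a single bond. At the saddle point the reacting atoms C1, C3, C7 and C8 form a ring of four atoms. The product is an open chain with the two enamine carbons between the imine carbon and the aldehyde carbon: C1 now bears the amino group, a hydrogen and C7, and C8 bears the methyl group, a hydrogen and C3. B3LYP-D3(BJ)/def2-SVP for energies, geometries and harmonic frequencies alike, ideal gases at 298.15 K and 1 atm each; in this class two molecules meet at the saddle point, and barriers count from the separated molecules. A Gibbs free energy of activation adds to the electronic barrier the changes in zero-point energy, thermal enthalpy and, times minus the temperature, entropy. This step's barrier is 59.4 kcal/mol in electronic energy and 72.3 kcal/mol in free energy: a correction of +12.9 kcal/mol. Taken alone the entropy term amounts to +13.2 kcal/mol; joining two freely moving molecules into one unit at the saddle point trades translation and rotation for vibration. 186 steps counted for the class: a median correction of +13.8 kcal/mol, four in five between +12.2 kcal/mol and +15.2 kcal/mol; this step's correction lies inside that range. On a further step of the class add 13.8 kcal/mol to the electronic barrier and keep a margin of 1.6 kcal/mol: that held in at least four of five counted steps. 59.4 kcal/mol plus 13.8 kcal/mol makes 73.2 kcal/mol; computed: 72.3 kcal/mol; the gap, 0.9 kcal/mol, lies inside the margin.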